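`C/[N+:6]([CH2-:7])=[CH:1]/[C:3](C)=[O:4].C[C:2]#[C:8]c1ncco1`

Two bonds have to be made here, C1-C2 and C7-C8, and the reaction as drawn breaks none outright: `C/[N+:6]([CH2-:7])=[CH:1]/[C:3](C)=[O:4].C[C:2]#[C:8]c1ncco1>>C[N:6]1[CH2:7][C:8](c2ncco2)=[C:2](C)[C@H:1]1[C:3](C)=[O:4]`. The step drawn here, read from left to right, is a 1,3-dipolar cycloaddition of an azomethine ylide to an alkyne. In `C/[N+:6]([CH2-:7])=[CH:1]/[C:3](C)=[O:4]` N6 carries a methyl group and a formal positive charge. It is bound to C7, a methylene end with a formal negative charge, and to C1, which bears one hydrogen and the acetyl group of C3 and O4. In `C[C:2]#[C:8]c1ncco1` the triple bond C2-C8 joins two carbons: C2 carries a methyl group and C8 an oxazole ring. The new bonds tie the two ends of the three-atom unit C1, N6, C7 to the two carbons of the alkyne: C1 goes to C2, which carries the methyl group, and C7 goes to C8, which carries the oxazole ring. The new ring runs N6, C7, C8, C2, C1 and back to N6. The product `C[C:3](=[O:4])[C@@H:1]1[C:2](C)=[C:8](c2ncco2)[CH2:7][N:6]1C` is a neutral molecule with a five-membered ring. In it the bond C2-C8 is drawn as a double bond, C1-N6 has gone from a double to a single bond, the formal charges are gone, and C1 is a stereocentre with four different neighbours: hydrogen, N6, C2 and C3. The acetyl group, C3 and O4 included, is drawn alike on both sides.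

From these structures the reaction can be followed along its path. The setting, unless another is named: electronic energy, B3LYP-D3(BJ)/def2-SVP, the gas phase, with a barrier measured from the complex of the two partners. By bond order is meant the Wiberg bond order in the IAO basis, by charge the IAO charge. The atoms to watch are C1 and C2, and C7 and C8. The point at 24% of the stretch of the path in which the bonds change has an electronic energy at B3LYP-D3(BJ)/def2-SVP in the gas phase of 12.7 kcal/mol above the complex of the two partners, with 2.66 Å for C1-C2 (bond order 0.13), 2.43 Å for C7-C8 (0.17). Where does the transition state lie? 33% of the stretch of the path in which the bonds change lies before the transition state. How high is the barrier? The computed path has a 13.3 kcal/mol barrier in electronic energy above the complex of the two partners at B3LYP-D3(BJ)/def2-SVP in the gas phase, and beside it stands a 13.5 kcal/mol barrier in electronic energy above the complex of the two partners at ωB97M-V/def2-TZVP//B3LYP-D3(BJ)/def2-SVP in the gas phase. How far have the two forming bonds come at the transition state? At the transition state the two forming bonds stand, on average, at 22% of their change in bond order; under 40% counts as early and over 60% as late, so it is early; the per cent of the stretch measures something else, the place on the way. The path has a single stage.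

Then the atoms to look at are C1, C2, C7 and C8 once more. The point at 98% of the stretch of the path in which the bonds change has an electronic energy at B3LYP-D3(BJ)/def2-SVP in the gas phase of 36.1 kcal/mol below the complex of the two partners, with 1.64 Å for C1-C2 (bond order 0.91), 1.56 Å for C7-C8 (0.95). At 98% of that stretch the path is not yet at its end: the energy there lies 16.2 kcal/mol above the minimum at the product end of the path. The calculation gives a reaction energy that comes to -52.3 kcal/mol in electronic energy between the minima at the two ends of the path at B3LYP-D3(BJ)/def2-SVP in the gas phase.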